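How high is the barrier for this aryl transfer? Here is the step: `[Pd+:4](<-[OH:3][B-:1]([c:2]1ccc(F)cc1)(O)O)(<-[P:5](C)(C)C)[c:6]1c(cc2ccccc2n1)-c1c(c(N)nc(c1C#N)Sc1ccccc1)C#N>>[Pd:4]([c:6]1nc2ccccc2cc1-c1c(c(nc(Sc2ccccc2)c1C#N)N)C#N)([c:2]1ccc(F)cc1)(<-[OH:3][B:1](O)O)<-[P:5](C)(C)C`. What happens here is the transmetalation of an aryl boronate to palladium. On Pd4 sit C6, a ring carbon of a quinoline bonded to the ring nitrogen, and O3, the oxygen that links the metal to B1. The neural network potential OrbMol v2 supplied both energies and geometries. The phosphine is trimethylphosphine, bound through P5. At B1 sit O3, two further hydroxy groups and a fluorophenyl ring attached through C2, and that ring is the group that moves. The quinoline also carries, on the carbon next to C6, a pyridine ring with two nitrile groups, an amino group and a phenylthio group. The drawing leaves a few things open. How far apart are C2 and Pd4 to begin with? C2 already touches Pd4 at the start, though the drawing shows no bond between the two. Pd4-C2 runs from 2.37 Å through 2.17 Å in the transition structure to 2.05 Å. What faces what around the metal? Around Pd4, C2 faces P5 and O3 faces C6 in the transition structure. The angle P5-Pd4-C2 goes from 164° at the transition state to 170° after the step. What happens to the link between the ring and boron? The bond Pd4-C2 is completed, and C2-B1 is lost. Before the step C2-B1 is 1.66 Å, at the transition state 2.04 Å. And how does boron itself respond? B1-O3 measures 1.49 Å in the transition structure, against 1.60 Å before the step and 1.41 Å after the step. The total of the angles between the oxygens at B1 is 327° before the step, 343° at the saddle point and 360° after the step. What about the phosphine? Pd4-P5 passes from 2.23 Å before the step to 2.29 Å at the transition state and to 2.35 Å after the step. The potential approximates ωB97M-V in def2-TZVPD. Now the energies. The zero is the first minimum, in gas-phase electronic energy. The path passes through a saddle point 7.8 kcal/mol above the start. The path started from one initial conformer. Counted from the start, the final form is 8.3 kcal/mol lower. The final form then faces a return barrier of 16.1 kcal/mol. The other steps of the cycle were left out.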